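`C=C(NN)/[CH:7]=[N:3]\C.[OH2:1]`

We begin with the ring of four atoms in which the bonds change at the saddle point, C7, N3, O1 and H1, and we put the whole reaction on the board: `C=C(NN)/[CH:7]=[N:3]\C.[OH2:1]>>C=C(NN)[CH2:7][N:3](C)[OH:1]`. Reading the left side, we have a carbon-nitrogen double bond, C7-N3, with a methyl group on N3. C7 is attached to a carbon that carries a methylene end and a chain of two nitrogens. The partner is water, `O`.

Now we walk around the ring. C7-H1 forms. N3-O1 forms. O1-H1 breaks, and C7-N3 drops to a single bond. The hydrogen from water ends up on C7, the hydroxyl group ends up on N3, and the product on the board is `C=C(CN(C)O)NN`. The methylene end and the chain of two nitrogens carry no label in the ring.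

Next, the geometries. We take the saddle point and the minima on both sides as optimised at B3LYP-D3(BJ)/def2-SVP in the gas phase, and every other level on our list is a single point on those geometries. What does it cost to reach this ring from water and its partner? And how far does that number differ from one level to another?

To begin with, unless something else is named, an energy here is an electronic energy at B3LYP-D3(BJ)/def2-SVP in the gas phase, and a barrier is counted from the separated molecules. The saddle point of this addition has a barrier in electronic energy above the separated molecules at B3LYP-D3(BJ)/def2-SVP in the gas phase that comes to 72.3 kcal/mol.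

We go through the functionals one after another. The next line on the board is a barrier in electronic energy above the separated molecules at B3LYP/def2-SVP//B3LYP-D3(BJ)/def2-SVP in the gas phase that comes to 75.1 kcal/mol. Under it we write a barrier in electronic energy above the separated molecules at M06-2X/def2-TZVP//B3LYP-D3(BJ)/def2-SVP in the gas phase that comes to 84.5 kcal/mol. Beneath that goes a barrier in electronic energy above the separated molecules at ωB97M-V/def2-TZVP//B3LYP-D3(BJ)/def2-SVP in the gas phase that comes to 80.1 kcal/mol.

Now we take the differences line by line, in the same order. At B3LYP-D3(BJ)/def2-SVP, in electronic energy, the D3(BJ) dispersion term lowers the barrier, counted from the separated molecules, by 2.8 kcal/mol. For the next line, set against B3LYP-D3(BJ)/def2-SVP, M06-2X/def2-TZVP//B3LYP-D3(BJ)/def2-SVP raises the barrier, counted from the separated molecules, by 12.2 kcal/mol, both in electronic energy in the gas phase. And for the final line on the board, set against B3LYP-D3(BJ)/def2-SVP, ωB97M-V/def2-TZVP//B3LYP-D3(BJ)/def2-SVP raises the barrier, counted from the separated molecules, by 7.8 kcal/mol, both in electronic energy in the gas phase.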